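Which groups sit on the reacting atoms, and which sit beside them? `O=c1cccco1` is a six-membered ring with a ring oxygen and a carbonyl group. The cyclopropyl member pairs it with `C=CC1CC1`, the dimethylcarbamoyl member with `C=CC(=O)N(C)C`. As drawn for the cyclopropyl member, the reaction is `O=c1o[cH:3][cH:7][cH:5][cH:2]1.C1CC1[CH:1]=[CH2:4]>>O=C1O[C@@H:3]2[CH:7]=[CH:5][C@H:2]1[C@@H:1](C1CC1)[CH2:4]2`. Two bonds form, C2-C1 and C3-C4. C2 is bonded to the carbonyl carbon of the ring, and C3 bears the ring oxygen. The varied group stands on C1, an atom that gains a bond. C4 is a methylene end in both members, and it carries no group. What can a change on C1 do to the barrier, and what has to be known to say so?

From the structures the forecaster mistakenly expected the ring oxygen to give C3 a nucleophilic character; that oxygen in fact makes C2 the nucleophilic end of the diene. The forecaster reasoned that the dimethylcarbamoyl group would pull density from C4 and lower the acceptor orbital of the alkene. It judged that the cyclopropyl group would offer no low-lying acceptor. It concluded that the dimethylcarbamoyl member would have the lower barrier. It also guessed a figure for the gap.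

Unless the sentence names something else, read every energy as electronic energy at ωB97M-V/def2-TZVP on geometries from B3LYP-D3(BJ)/def2-SVP in the gas phase and every barrier as measured from the separated molecules. The blind forecast that the dimethylcarbamoyl member would have the lower barrier holds: the barrier in electronic energy above the separated molecules at ωB97M-V/def2-TZVP//B3LYP-D3(BJ)/def2-SVP in the gas phase for the cyclopropyl member, 20.4 kcal/mol, is higher than that for the dimethylcarbamoyl member, 14.0 kcal/mol. On the size of the gap, the blind forecast of 4.0 kcal/mol for the gap by which the dimethylcarbamoyl member would lie below the other, both barriers taken in electronic energy above the separated molecules at ωB97M-V/def2-TZVP//B3LYP-D3(BJ)/def2-SVP in the gas phase, came out 2.4 kcal/mol too small. In the calculation, the barrier in electronic energy above the separated molecules at ωB97M-V/def2-TZVP//B3LYP-D3(BJ)/def2-SVP in the gas phase of the dimethylcarbamoyl member lies 6.4 kcal/mol below that of the cyclopropyl member.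

A barrier is one figure for a whole event. What has to be known next is how each transition state looks, bond by bond. By bond order is meant the Wiberg bond order in the IAO basis, by charge the IAO charge, at B3LYP-D3(BJ)/def2-SVP.

The group stands on C1. The bond to ask about next is C2-C1. How long is it? The optimised structures have C2-C1 at 2.36 Å at the transition state of the cyclopropyl member and C2-C1 at 2.39 Å at the transition state of the dimethylcarbamoyl member. The same question goes to the bond at the methylene end. C3-C4 at the transition state of the cyclopropyl member, 2.08 Å, is longer than that bond at the transition state of the dimethylcarbamoyl member, 2.02 Å. And within the dimethylcarbamoyl member? At the transition state of the dimethylcarbamoyl member, C2-C1 is less advanced than C3-C4. Where on the path does each transition state stand? The transition state of the cyclopropyl member is early, and the transition state of the dimethylcarbamoyl member is central.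

What do the charges add? Take the two alkene carbons in turn. The charge on C1 at the transition state of the cyclopropyl member, -0.10 e, is more positive than that at the transition state of the dimethylcarbamoyl member, -0.18 e. At the methylene end, the charge on C4 at the transition state of the cyclopropyl member, -0.29 e, is more negative than that at the transition state of the dimethylcarbamoyl member, -0.26 e. On the ring side, the two members are about the same in the charge on C2 and the charge on C3, all at the transition state.

Where does the step end? The reaction energy in electronic energy between the separate, relaxed molecules of the two sides at ωB97M-V/def2-TZVP//B3LYP-D3(BJ)/def2-SVP in the gas phase for the dimethylcarbamoyl member, -32.0 kcal/mol, is lower than that for the cyclopropyl member, -30.7 kcal/mol. A check on the barriers themselves: the barrier in electronic energy above the separated molecules at B3LYP-D3(BJ)/def2-SVP in the gas phase for the dimethylcarbamoyl member, 9.5 kcal/mol, is lower than that for the cyclopropyl member, 16.4 kcal/mol.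

And the C3-C4 distance at the transition state, does it go along with the barrier in this pair?

In this pair the lower barrier in electronic energy above the separated molecules at ωB97M-V/def2-TZVP//B3LYP-D3(BJ)/def2-SVP in the gas phase goes with the shorter C3-C4 distance at the transition state.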